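`COC(=O)[N-:9]/[N+:2](C)=[N:5]/C.COC(=O)[CH:6]=[CH2:4]>>COC(=O)[N:9]1[N:2](C)[N:5](C)[C@H:6](C(=O)OC)[CH2:4]1`

`C/[N:5]=[N+:2](\C)[N-:9]C(=O)C(F)(F)F.COC(=O)[CH:6]=[CH2:4]>>COC(=O)[C@H:6]1[N:5](C)[N:2](C)[N:9](C(=O)C(F)(F)F)[CH2:4]1`

One class holds both reactions shown: taken from left to right as drawn, either one is a 1,3-dipolar cycloaddition of an azimine to an alkene.

In the methoxycarbonyl member and in the trifluoroacetyl member alike, the alkene on the left-hand side is the same molecule: C6 carries a methoxycarbonyl group and is double-bonded to the methylene carbon C4. The second molecule on that side is in each case an open chain of three nitrogen atoms, N5, N2 and N9. N5 and N2 each bear a methyl group. N5 is double-bonded to N2, which has a formal positive charge, and N2 is singly bonded to N9, which has a formal negative charge. The right-hand side of each reaction is a single molecule without formal charges, built on a saturated five-membered ring of N9, N2, N5, C6 and C4. Two bonds form, N5-C6 and N9-C4, and they close this ring. N5-N2 drops to a single bond, and so does C6-C4. None of the atom pairs bonded on the left-hand side comes apart. The one group that is changed stands on N9: a methoxycarbonyl group in the methoxycarbonyl member, a trifluoroacetyl group in the trifluoroacetyl member. On both sides of each reaction, this group is bonded directly to N9, and so it sits on an atom whose bonds change.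

Only the level changes; the reaction energies stay electronic and in the gas phase; at neither level is a structure relaxed again: reactants and products stand as optimised at B3LYP-D3(BJ)/def2-SVP; lower means more negative or less positive, and a lower member is named only where the two differ by more than 1.0 kcal/mol; either member's reaction energy is a difference between the separate, relaxed molecules of the two sides: right-hand side less left-hand side.

At B3LYP-D3(BJ)/def2-SVP the reaction energy of the methoxycarbonyl member is -40.7 kcal/mol and that of the trifluoroacetyl member -43.7 kcal/mol, so that the trifluoroacetyl member lies 3.0 kcal/mol lower.

The methoxycarbonyl member has a reaction energy of -31.0 kcal/mol at B3LYP-D3(BJ)/def2-TZVP, the trifluoroacetyl member one of -32.2 kcal/mol: the trifluoroacetyl member is lower in reaction energy by 1.2 kcal/mol.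

On paper, the trifluoroacetyl member's reaction forwards and the methoxycarbonyl member's backwards add up to an exchange, whose energy is the trifluoroacetyl member's reaction energy less the methoxycarbonyl member's.

As the level changes, the methoxycarbonyl member's reaction energy shifts by +9.7 kcal/mol, the trifluoroacetyl member's by +11.5 kcal/mol; that takes the difference from -3.0 kcal/mol to -1.2 kcal/mol: a change of 1.8 kcal/mol.

The count for this class covers 300 pairs built from 222 reactions: a reaction energy shifts by 10.1 kcal/mol in the median, a difference by 0.6 kcal/mol (sizes only); eight in ten differences change by 1.4 kcal/mol at most; of 235 pairs with a lower member at B3LYP-D3(BJ)/def2-SVP, that member is still the lower at B3LYP-D3(BJ)/def2-TZVP in 212, the other one in 1, and the call is too close in 22; the pairs counted for the class include this pair.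

For a pair of the class that was not counted, the difference at B3LYP-D3(BJ)/def2-TZVP can be put equal to the one at B3LYP-D3(BJ)/def2-SVP, a rule that is off by 1.4 kcal/mol or less eight times out of ten; the lower member stays the lower in 212 of 235 pairs that can be ranked; single reaction energies are shifted at least twice as much, 10.1 kcal/mol against 0.6 kcal/mol in the median; agreement between the two settings is counted; the accuracy of either level is a separate matter.

This pair: a change of 1.8 kcal/mol in the difference, outside the 1.4 kcal/mol that covers eight pairs in ten; at B3LYP-D3(BJ)/def2-SVP as at B3LYP-D3(BJ)/def2-TZVP, the lower reaction energy belongs to the trifluoroacetyl member.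

How often such an estimate holds was counted on some computed cases of the class; for further cases it may hold less often.

On the same geometries the more reliable ωB97M-V/def2-TZVP gives reaction energies of -42.6 kcal/mol for the methoxycarbonyl member and -44.2 kcal/mol for the trifluoroacetyl member.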